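Which groups sit on the reacting atoms? The step as drawn is `[CH2:6]=[CH:2][CH:7]=[CH2:8].O=C1OCC[C:5]1=[CH2:3]>>O=C1OCC[C@:5]12[CH2:8][CH:7]=[CH:2][CH2:6][CH2:3]2`. C6 and C8 are the two methylene ends of the open-chain diene, with C2 and C7 between them. C3 is a methylene end as well, doubly bonded to C5. C5 is a ring carbon of a five-membered lactone, and it stands next to the ring's carbonyl carbon.

The step drawn here, read from left to right, is a Diels-Alder reaction.

Which bonds change? Two bonds form: C6-C3 and C8-C5. C3-C5 drops to a single bond, C6-C2 and C7-C8 drop to single bonds, and C2-C7 rises to a double bond. The product `O=C1OCC[C@:5]12[CH2:8][CH:7]=[CH:2][CH2:6][CH2:3]2` has a six-membered ring that shares C5 with the lactone.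

How high should the climb be? The forecaster reasoned that the ester carbonyl should polarize the C5-C3 double bond and lower its acceptor orbital. It judged this a good match for the unsubstituted diene. The forecaster argued that the diene would offer no extra acceleration. One activating group on the dienophile should also give less help than two.

What should the step release? The forecaster reasoned that two pi bonds would become two sigma bonds, which should make the step strongly exothermic. Forming the quaternary spiro centre and losing the conjugation should cost a little of that.

The setting, unless another is named: electronic energy, ωB97M-V/def2-TZVP//B3LYP-D3(BJ)/def2-SVP, the gas phase, with a barrier measured from the separated molecules. The calculation gives a barrier of 17.4 kcal/mol at ωB97M-V/def2-TZVP//B3LYP-D3(BJ)/def2-SVP in the gas phase, in electronic energy, above the separated molecules. The blind forecast of 19.0 kcal/mol for the barrier in electronic energy above the separated molecules at ωB97M-V/def2-TZVP//B3LYP-D3(BJ)/def2-SVP in the gas phase turned out 1.6 kcal/mol too high, which counts as a hit.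

From where is the climb counted? The two partners also form a complex, and that minimum is a starting point of its own, with a barrier of 19.5 kcal/mol at ωB97M-V/def2-TZVP//B3LYP-D3(BJ)/def2-SVP in the gas phase, in electronic energy, above the complex of the two partners. The two zeros stand apart at the level of the geometries as well. Counted from the complex of the two partners the barrier in electronic energy at B3LYP-D3(BJ)/def2-SVP in the gas phase is 3.6 kcal/mol higher than counted from the separated molecules. One caution: in a basis of this size each partner borrows the other's basis functions once the two are close, which lowers the complex and the transition state by a few kcal/mol against the separated molecules (basis-set superposition).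

What do other levels give on the same geometries? Keeping the structures of the saddle point and of the minima on both sides as B3LYP-D3(BJ)/def2-SVP gave them, the barrier in electronic energy above the separated molecules in the gas phase is 10.8 kcal/mol at B3LYP-D3(BJ)/def2-SVP, 12.9 kcal/mol at M06-2X/6-31G(d), 11.4 kcal/mol at PBE0-D3(BJ)/def2-TZVP, 14.9 kcal/mol at ωB97X-D/def2-SVP and 17.4 kcal/mol at ωB97M-V/def2-TZVP. Set against the geometry's own level, from B3LYP-D3(BJ)/def2-SVP to M06-2X/6-31G(d)//B3LYP-D3(BJ)/def2-SVP the barrier, counted from the separated molecules, rises by 2.1 kcal/mol; both barriers are in electronic energy in the gas phase. Next, from B3LYP-D3(BJ)/def2-SVP to PBE0-D3(BJ)/def2-TZVP//B3LYP-D3(BJ)/def2-SVP the barrier, counted from the separated molecules, moves by 0.6 kcal/mol: the two values count as about the same; both barriers are in electronic energy in the gas phase. Finally, from B3LYP-D3(BJ)/def2-SVP to ωB97X-D/def2-SVP//B3LYP-D3(BJ)/def2-SVP the barrier, counted from the separated molecules, rises by 4.1 kcal/mol; both barriers are in electronic energy in the gas phase.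

Where does the step lead? The path has a -45.9 kcal/mol reaction energy at ωB97M-V/def2-TZVP//B3LYP-D3(BJ)/def2-SVP in the gas phase, in electronic energy, between the minima at the two ends of the path. The geometry's level gives a -43.1 kcal/mol reaction energy at B3LYP-D3(BJ)/def2-SVP in the gas phase, in electronic energy, between the minima at the two ends of the path. The step comes with a -48.0 kcal/mol reaction energy at ωB97M-V/def2-TZVP//B3LYP-D3(BJ)/def2-SVP in the gas phase, in electronic energy, between the separate, relaxed molecules of the two sides. The blind forecast of -40.0 kcal/mol for the reaction energy in electronic energy between the separate, relaxed molecules of the two sides at ωB97M-V/def2-TZVP//B3LYP-D3(BJ)/def2-SVP in the gas phase turned out 8.0 kcal/mol too high.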